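Two bonds have to break in `COC(OC)[C@:4]1(C)[CH:7]=[CH:2][CH2:5][S:1]1(=O)=O>>COC(OC)/[C:4](C)=[CH:7]\[CH:2]=[CH2:5].O=[S:1]=O`: C4-S1 and C5-S1, the links that tie sulfur into the ring. Nothing forms between atoms that were unbonded in the reactant. C4-C7 rises to a double bond, C2-C5 rises to a double bond, and C7-C2 drops to a single bond.

The reactant is a five-membered ring of S1, C4, C7, C2 and C5, with two oxygens on S1. C4 and C5 are the two carbons bonded to S1, and they are different: C4 carries a methyl group and a dimethoxymethyl group and is a stereocentre, whereas C5 is a methylene carbon with two hydrogens. C7 and C2 carry one hydrogen each.

Reading along the chain from C4 through C7 and C2 to C5 gives the four carbons of the diene, with C4 and C5 as its two ends. Now count the double bonds between carbons: there is one in the reactant, at C7-C2, and there are two in the diene, at C4-C7 and C2-C5. Count the bonds at sulfur as well: in the reactant S1 is bonded to C4, C5 and two oxygens, and in the second product it is bonded to the two oxygens alone. S1 leaves as sulfur dioxide, so one molecule gives two.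

No hydrogen moves: each of the four carbons has the same hydrogens on both sides of the arrow. The methyl group and the dimethoxymethyl group stay on C4, and every drawn structure is free of formal charge. C4 is a doubly bonded carbon in the diene and has stopped being a stereocentre, and the diene as drawn has the dimethoxymethyl group and C2 cis across C4-C7.

The drawings give the two ends of the step; the height of the saddle point between them is the question for the calculation.

Energies are electronic, at B3LYP-D3(BJ)/def2-SVP; the barrier is counted from the minimum at the reactant end of the path; each number in a solvent rests on single points at the gas-phase geometries and is set against the gas phase; 0.5 kcal/mol or less counts as about the same. For this step the calculation gives a barrier of 22.7 kcal/mol in the gas phase. For acetonitrile, the conductor-like model raises the barrier by 1.2 kcal/mol; SMD raises it by 1.2 kcal/mol. For toluene, the conductor-like model raises the barrier by 0.7 kcal/mol; SMD raises it by 0.4 kcal/mol: the second counts as about the same as in the gas phase. Acetonitrile and toluene leave the barrier about where the other does, 0.5 kcal/mol apart, both in the conductor-like model. By charge is meant the IAO charge. The labelled atoms are, as drawn, S1 and the four carbons C4, C7, C2 and C5: C4-S1 and C5-S1 break, C4-C7 and C2-C5 each rise to a double bond, and C7-C2 drops to a single bond. The labelled atoms bear 0.65 e less charge, whatever its sign, at the transition state than at the reactant end of the path. In every 100 steps computed alike whose labelled atoms bear over 0.10 e less charge, signs aside, at the transition state, acetonitrile in the conductor-like model lowers the barrier in 31, raises it in 33 and leaves it about the same in 36: this step belongs to the 33 with the higher barrier; in SMD acetonitrile raises this step's barrier. B3LYP-D3(BJ)/def2-SVP puts this step's gas-phase barrier too low: on the same geometries ωB97M-V/def2-TZVP gives 37.9 kcal/mol.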